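Which bonds have to be made and broken in `CO[C:7](NC[CH3:1])=[O:3]>>CO[C@:7]1([OH:3])NC[CH2:1]1`? C1-C7 forms, O3-H1 forms, C1-H1 breaks, and C7-O3 drops to a single bond. Steps of two public data sets, computed anew, with the same pattern of forming, breaking and order-changing bonds between the same elements make up its class.

What is the reactant? It is a single molecule, the carbamate `[CH3:1]CN[C:7](=[O:3])OC`. C7 is its carbonyl carbon, with O3 as the carbonyl oxygen, and it also bears a methoxy group and a nitrogen. That nitrogen carries one hydrogen and an ethyl group.

Where do the reacting atoms sit? The ethyl group joins the nitrogen through its methylene carbon. C1 is the methyl end of the ethyl group and bears three hydrogens, of which H1 is one. From C1, the chain runs through the methylene carbon and the nitrogen to C7, and O3 stands on C7. As drawn, C1 and C7 share no bond.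

What happens to H1? It leaves C1 and ends on O3. In the same step, C1 binds C7 directly. At the saddle point the reacting atoms form a ring of four atoms: C1, H1, O3 and C7.

Which bonds stay as drawn? The bond from C7 to the methoxy oxygen stays, as do the bond from C7 to the nitrogen and the bonds along the chain from the nitrogen to C1.

What is new in the product, `CO[C@@:7]1([OH:3])[CH2:1]CN1`? A four-membered ring has closed, made up of C7, C1, the methylene carbon and the nitrogen. C7 now bears a hydroxyl group, made of O3 and the former H1, beside its methoxy group, and C1 now bears two hydrogens.

Geometries from B3LYP-D3(BJ)/def2-SVP; on them electronic energies in the gas phase, barriers from the minimum at the reactant end of the path. This step's barrier reads 95.6 kcal/mol at M06-2X/def2-TZVP and 93.6 kcal/mol at ωB97M-V/def2-TZVP, a move by -2.0 kcal/mol. That move has a median of -0.4 kcal/mol in its class (95 steps computed alike) and runs from -1.8 kcal/mol to +0.6 kcal/mol in eight of ten: this step lies under the lower end of that span. The class's median move, -0.4 kcal/mol, is small: what counts on a next step of this class computed alike is the allowance: the barrier at M06-2X/def2-TZVP with the median added came within 1.4 kcal/mol of the barrier at ωB97M-V/def2-TZVP in eight of ten or more of these steps. This step's own sum, 95.2 kcal/mol, misses its barrier at ωB97M-V/def2-TZVP by 1.6 kcal/mol: more than the allowance; without the median added the miss is 2.0 kcal/mol; this step is one of the 95 steps counted.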